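The bonds to be made and broken are read from the reaction `Cc1ccc([C:1](=[O:3])[CH:9]=[C:4]=[O:2])cc1.[CH2:7]=[O:5]>>Cc1ccc([C:1]2=[CH:9][C:4](=[O:2])[O:5][CH2:7][O:3]2)cc1`: O3-C7 and C4-O5 form, no bond breaks outright, and no atom leaves either partner. The step drawn here, read from left to right, is a [4+2] cycloaddition of an alpha-oxoketene with a carbonyl compound to a 1,3-dioxin-4-one.

The ketene partner `Cc1ccc([C:1](=[O:3])[CH:9]=[C:4]=[O:2])cc1` holds five of the reacting atoms in one unbranched chain, O3, C1, C9, C4, O2. O3 is the oxygen of a ketone carbonyl group and C1 is the carbon of that group. C9 is a carbon with one hydrogen, joined to C1 by a single bond and to C4 by a double bond. C4 stands between C9 and O2 and carries no further group. C1 bears a para-methylphenyl group, the one substituent other than hydrogen on any reacting atom; the methyl group of that ring stands opposite the ring carbon joined to C1. The other partner, `[CH2:7]=[O:5]`, is formaldehyde: its carbon C7 carries two hydrogens, and its oxygen O5 carries nothing further.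

O3 and C4 are the ends of the four-atom unit O3, C1, C9, C4, and C7 and O5 are the two atoms of the carbonyl group of formaldehyde. O3 joins C7, and C4 joins O5. Within the unit the double bonds shift: O3-C1 drops to a single bond, C9-C4 drops to a single bond, and C1-C9 rises to a double bond. In formaldehyde, C7-O5 drops to a single bond. C4-O2 is drawn as a double bond on both sides of the arrow.

The product `Cc1ccc([C:1]2=[CH:9][C:4](=[O:2])[O:5][CH2:7][O:3]2)cc1` has a six-membered ring made up of C1, C9, C4, O5, C7 and O3. In this ring C7 is a methylene group between the two oxygens O3 and O5, and C4 is the carbonyl carbon of an ester group, with O2 as its carbonyl oxygen and O5 as its ring oxygen. C1 still bears the para-methylphenyl group, C9 still bears its hydrogen, and the two of them are now the carbons of the ring's double bond.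

A bond's progress is the share made of its change in Wiberg bond order from end to end of the path; the energies, electronic, in the gas phase, at B3LYP-D3(BJ)/def2-SVP, count from the complex of the two partners. 4.6 kcal/mol is the barrier, -30.2 kcal/mol the reaction energy. At the saddle point O3-C7 measures 2.19 Å (bond order 0.17) and C4-O5 measures 2.19 Å (bond order 0.15). 15%: so far, on the mean, the two forming bonds have come at the saddle point; over 136 steps of the class, computed alike, the median is 24%, and the middle eight tenths run from 19% to 32%: this step lies under the lower end of that span. These steps split at their median reaction energy, -22.6 kcal/mol: the more downhill half has its saddle points at a median of 22%, the other half at 27%: in this class the bonds have come less far at the saddle points of the more downhill steps; this step is of the more downhill half. Over 154 classes computed alike the classes' saddle points lie at a median of 26% in the most downhill third of the classes, by their median reaction energies (-108.0 kcal/mol to -35.0 kcal/mol), of 39% in the middle third and of 51% in the third at the uphill end (-10.0 kcal/mol to +38.3 kcal/mol); this step's class, at -22.6 kcal/mol, stands in the middle third; for related steps textbooks know this direction, the more downhill the earlier the saddle point, as the Hammond postulate. In this step's class the bonds have come within 8 points of the class's median in eight of ten or more of the steps: so much to allow for on a next step of the class; less far the more downhill that next step is.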